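In this step, what is the barrier, and how long is the new bond at the transition state?

Let us begin with the forecaster, who could see the structures and the bonds that change but no number from the calculation. Here is the step: `c1(N(C[CH:7]=[CH2:5])C(c2ncc(-c3ccccc3)cc2)=O)[c:9][n:3]cnc1>>n1cc(ccc1C(N1c2[c:9]([CH2:5][CH:7]C1)[n:3]cnc2)=O)-c1ccccc1`

Read left to right, the step is a six-membered ring closure by an aryl radical onto an allyl group.

Read the drawing with care. In the reactant, C9 is a ring carbon bonded to N3, and it carries the radical. The allyl group on the amide nitrogen holds the alkene carbons C7 and C5, with C5 at the terminus. C5-C9 forms, C5-C7 falls to a single bond, and the product carries its radical at C7.

The forecaster reasoned that the radical at C9 would be very reactive, and it judged that the nitrogen beside it would make it more electrophilic still. It reasoned that trading a weak alkene pi bond for a strong sigma bond to the ring would release much energy, so it expected an early transition state with a long forming bond. The forecaster thought the tether would have to bring C5 into line with the radical orbital at some cost. It reasoned that the amide nitrogen would resist the needed rotation, since it should prefer conjugation with its carbonyl group. It judged that easy attack at the unsubstituted terminal carbon would partly offset this. The forecaster concluded that these costs would fix the barrier. It expected the ring constraint to keep the forming bond near the length it pictured for an early transition state.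

Now let us turn to the calculation. For the energies, values are gas-phase electronic energy, measured from the path's first minimum.

The origin of both geometries and energies is OrbMol v2 (a neural network potential).

The closure has a barrier of 9.2 kcal/mol. The path started from a single starting conformer.

The blind guess of 7.0 kcal/mol for the barrier proved 2.2 kcal/mol too low.

The step as a whole carries a reaction energy of -32.3 kcal/mol from one end of the path to the other.

Next, the geometry. The alkene bond shows C5-C7 of length 1.32 Å at the path's start, C5-C7 at 1.35 Å in the transition structure and C5-C7 at 1.49 Å at the product end of the path. In the ring, the calculation yields an N3-C9 distance of 1.27 Å at the path's reactant end, N3-C9 at 1.29 Å at the transition state and N3-C9 at 1.33 Å at the product end of the path.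

That leaves the bond that closes the ring. The optimised structures have C5-C9 of length 1.50 Å at the end of the path and C5-C9 at 2.25 Å at the saddle point.

The guess of 2.30 Å for C5-C9 ended up 0.05 Å too long. The potential stands in for ωB97M-V with def2-TZVPD.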